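Draw the reaction out and look at what sits on the reacting atoms: `F[C:1]([CH:7]=[CH2:3])=[CH2:6].C/[N:9]=[CH:8]/C1OCCO1>>C[N:9]1[CH2:6][C:1](F)=[CH:7][CH2:3][C@H:8]1C1OCCO1`. The diene `[CH2:3]=[CH:7][C:1](=[CH2:6])F` carries a fluorine on C1, an inner carbon, and its two end carbons are C3 and C6. The imine `C/[N:9]=[CH:8]/C1OCCO1` has a methyl group on N9 and the group of interest on C8. C3-C8 and C6-N9 are the two new bonds. C8-N9 drops to a single bond, C3-C7 and C1-C6 drop to single bonds, and C7-C1 rises to a double bond. The product `CN1CC(F)=CC[C@H]1C1OCCO1` is a six-membered ring.

The one change sits right on a reacting atom. C8 carries a 1,3-dioxolan-2-yl group in one member and a 4-pyridyl group in the other, `C/N=C/c1ccncc1`.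

From the structures, the forecaster reasoned that the 4-pyridyl group would pull the imine's empty orbital down and make the imine a better acceptor. The ring should also delocalize the partial radical or anionic character that would build on C8 and the nitrogen. The forecaster thought the 1,3-dioxolan-2-yl group would pull only through its two oxygens and would offer no conjugation at C8. The forecaster concluded that the 4-pyridyl member would have the lower barrier, and it also guessed how wide the gap would be.

The level is ωB97M-V/def2-TZVP//B3LYP-D3(BJ)/def2-SVP in the gas phase, the energies are given in electronic energy and a barrier is counted from the separated molecules, unless something else is named. On the order of the two members: the blind forecast that the 4-pyridyl member would have the lower barrier does not hold: the barrier in electronic energy above the separated molecules at ωB97M-V/def2-TZVP//B3LYP-D3(BJ)/def2-SVP in the gas phase for the 4-pyridyl member, 24.8 kcal/mol, is higher than that for the 1,3-dioxolan-2-yl member, 23.1 kcal/mol. The blind forecast of 2.5 kcal/mol for the gap by which the 4-pyridyl member would lie below the other, both barriers taken in electronic energy above the separated molecules at ωB97M-V/def2-TZVP//B3LYP-D3(BJ)/def2-SVP in the gas phase, came out 4.2 kcal/mol too large. In the calculation, the barrier in electronic energy above the separated molecules at ωB97M-V/def2-TZVP//B3LYP-D3(BJ)/def2-SVP in the gas phase of the 4-pyridyl member lies 1.7 kcal/mol above that of the 1,3-dioxolan-2-yl member.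

Now for the two transition states. Bond orders are Wiberg bond orders in the IAO basis and charges are IAO charges, at B3LYP-D3(BJ)/def2-SVP. The group sits on C8, and the next bond to ask about is C3-C8. C3-C8 at the transition state of the 4-pyridyl member, 2.70 Å, is longer than that bond at the transition state of the 1,3-dioxolan-2-yl member, 2.26 Å. The other new bond is C6-N9. C6-N9 at the transition state of the 4-pyridyl member, 1.83 Å, is shorter than that bond at the transition state of the 1,3-dioxolan-2-yl member, 2.05 Å. C6-N9 is further along than C3-C8 at the transition state of the 4-pyridyl member. The transition state is early in both members.

What about the charges on the reacting atoms? At the nitrogen, the charge on N9 at the transition state of the 4-pyridyl member, -0.18 e, is more positive than that at the transition state of the 1,3-dioxolan-2-yl member, -0.25 e. At its partner in the new bond, the charge on C6 at the transition state of the 4-pyridyl member, -0.20 e, is more positive than that at the transition state of the 1,3-dioxolan-2-yl member, -0.23 e. For the remaining pair of atoms, the two members are about the same in the charge on C3 and the charge on C8, all at the transition state.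

At the end of the step, the calculation has the ring product, and the reaction energy in electronic energy between the separate, relaxed molecules of the two sides at ωB97M-V/def2-TZVP//B3LYP-D3(BJ)/def2-SVP in the gas phase for the 1,3-dioxolan-2-yl member, -34.8 kcal/mol, is lower than that for the 4-pyridyl member, -32.0 kcal/mol. Beside this stands a second comparison of barriers: the barrier in electronic energy above the separated molecules at B3LYP-D3(BJ)/def2-SVP in the gas phase for the 1,3-dioxolan-2-yl member, 14.8 kcal/mol, is lower than that for the 4-pyridyl member, 16.9 kcal/mol.

Which distance at the transition state goes along with the barrier here?

In this pair the lower barrier in electronic energy above the separated molecules at ωB97M-V/def2-TZVP//B3LYP-D3(BJ)/def2-SVP in the gas phase goes with the longer C6-N9 distance at the transition state.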